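`CO[C:6]1=[C:9](OC)[C@@H:7](F)[C:2]1=O`

The bonds to be made and broken lie among C2, C6, C7 and C9 of the reaction `CO[C:6]1=[C:9](OC)[C@@H:7](F)[C:2]1=O>>CO[C:6](/[C:9](OC)=[CH:7]/F)=[C:2]=O`. The step drawn here, read from left to right, is an electrocyclic ring opening of a cyclobutenone to a vinylketene. The reactant `CO[C:6]1=[C:9](OC)[C@@H:7](F)[C:2]1=O` is built on a four-membered ring of four carbons: C2, C6, C9 and C7, in that sequence around the ring. C2 is the carbonyl carbon: it bears the oxygen outside the ring through a double bond and is joined to C6 and C7 by single bonds. C6 and C9 are the two alkene carbons of the ring, linked by its double bond, and each bears a methoxy group. C7 is the saturated ring carbon, a stereocentre drawn with a defined configuration; it bears one hydrogen and one fluorine and is joined by single bonds to C9 and C2. The two methoxy groups stand on neighbouring ring atoms, and the fluorine stands on the ring atom between C9 and C2. Reactant and product are isomers: one bond breaks, none forms between atoms that were apart, and three bonds change their order. C2-C7 breaks, which opens the ring and leaves an open chain. C2-C6 rises to a double bond, and C2 now bears two double bonds, one to C6 and one to oxygen: this is the ketene end of the product `CO[C:6](=[C:2]=O)/[C:9](=[CH:7]/F)OC`. C6-C9 drops to a single bond, and C6 keeps its methoxy group. C9-C7 rises to a double bond, which makes a new alkene at the other end of the chain, with C9 bearing its methoxy group and C7 its hydrogen and its fluorine. Counted from the minimum at the reactant end of the path; in this class one molecule passes through the saddle point; all at B3LYP-D3(BJ)/def2-SVP in the gas phase, the geometries and harmonic frequencies too. The energy that vibrations keep at absolute zero, the zero-point energy, differs between starting point and saddle point: that difference is added. This reaction's barrier: 27.2 kcal/mol in electronic energy, 25.7 kcal/mol with zero-point energy; the correction is -1.5 kcal/mol. In the 96 reactions counted for this class the median correction is -1.6 kcal/mol, four in five from -1.8 kcal/mol to -1.4 kcal/mol. Taking 1.6 kcal/mol off the electronic barrier of each of these reactions gave the one with zero-point energy to within 0.2 kcal/mol in at least four cases in five: the margin to keep. For this reaction the median correction gives 25.6 kcal/mol, the computed barrier 25.7 kcal/mol: a gap of 0.1 kcal/mol, inside the margin.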